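Let us begin with what the two paths share. You have the same pair of molecules on both: `Cl[C:3]#[N+:1][N-:2]c1ccccc1` and the alkyne `c1cc([C:8]#[CH:7])co1`. Read them atom by atom. C3 carries the chlorine, N1 carries the formal plus charge, and N2 carries the formal minus charge and the phenyl ring. In the alkyne, C8 carries the furan ring and C7 carries a hydrogen. What has to happen? C3 and N2, the two ends of the chain, each bond to one alkyne carbon, so a ring of five atoms closes. That much is common ground.

Where, then, is the fork? It lies in which alkyne carbon meets which end. On the substituted carbon at carbon path, C3-C8 and N2-C7 form: `Cl[C:3]#[N+:1][N-:2]c1ccccc1.c1cc([C:8]#[CH:7])co1>>Cl[c:3]1[n:1][n:2](-c2ccccc2)[cH:7][c:8]1-c1ccoc1`. On the substituted carbon at nitrogen path, C3-C7 and N2-C8 form: `Cl[C:3]#[N+:1][N-:2]c1ccccc1.c1cc([C:8]#[CH:7])co1>>Cl[c:3]1[n:1][n:2](-c2ccccc2)[c:8](-c2ccoc2)[cH:7]1`. Now compare the drawn products. The chlorine stays on C3 and the phenyl ring stays on N2 in both. What changes is the neighbour of the furan-bearing C8, which is C3 in one product and N2 in the other.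

That leaves you with three open questions. How far have the new bonds come at each transition state? How high is each barrier? And what tells the two transition states apart?

Start with the bonds, and with a word on terms: by bond order is meant the Wiberg bond order in the IAO basis, by charge the IAO charge, at B3LYP-D3(BJ)/def2-SVP. Follow the substituted carbon at carbon path up to its saddle point, where the reacting atoms form a ring of five atoms. There, C3-C8 stands at 15% of its change in bond order at the transition state of the substituted carbon at carbon path, and N2-C7 stands at 13% of its change in bond order. Now do the same for its rival, with the same ring size. C3-C7 stands at 15% of its change in bond order at the transition state of the substituted carbon at nitrogen path, and N2-C8 stands at 7% of its change in bond order. Where do these saddle points stand along their paths? The transition state is early in both paths.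

Next come the heights. Unless something else is named, an energy here is an electronic energy at ωB97M-V/def2-TZVP on geometries from B3LYP-D3(BJ)/def2-SVP in the gas phase, and a barrier is counted from the separated molecules. Both paths start from one common zero, and from the substituted carbon at nitrogen path to the substituted carbon at carbon path the barrier in electronic energy above the separated molecules at ωB97M-V/def2-TZVP//B3LYP-D3(BJ)/def2-SVP in the gas phase goes up by 3.0 kcal/mol, from 3.1 kcal/mol to 6.1 kcal/mol. Put into a verdict, the substituted carbon at nitrogen path is favoured over the substituted carbon at carbon path, of the paths computed.

Could the products tell the paths apart? The reaction energy in electronic energy between the separate, relaxed molecules of the two sides at ωB97M-V/def2-TZVP//B3LYP-D3(BJ)/def2-SVP in the gas phase on the substituted carbon at nitrogen path, -116.2 kcal/mol, and that on the substituted carbon at carbon path, -116.3 kcal/mol, are about the same.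

So turn to the transition states themselves. What do the charges show? The two paths are about the same in the charge on C3 and the charge on N2, all at the transition state. The alkyne carbons remain to be read. One saddle point has -0.04 e on C8 at the transition state of the substituted carbon at carbon path and -0.20 e on C7. The other has -0.22 e on C7 at the transition state of the substituted carbon at nitrogen path and -0.02 e on C8.

Go back now to the pair of new bonds on the path you followed at the start. Is one of them in front? At the transition state of the substituted carbon at carbon path, C3-C8 and N2-C7 are about equally far along.

How much does the gap hang on the method? For that question, note that the barrier in electronic energy above the separated molecules at B3LYP-D3(BJ)/def2-SVP in the gas phase on the substituted carbon at carbon path, 2.4 kcal/mol, is higher than that on the substituted carbon at nitrogen path, -1.7 kcal/mol.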